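I begin with the drawing: `[CH:4]#[N+:8][NH-:9].COC(OC)[CH:7]=[C:2](C)C>>COC(OC)[C@H:7]1[CH:4]=[N:8][NH:9][C:2]1(C)C`. C2 carries two methyl groups. C7 carries one hydrogen and the dimethoxymethyl group. C4 carries one hydrogen and sits on the triple bond to N8. N8 bears the formal positive charge, and N9 bears the formal negative charge and one hydrogen. Two bonds must form: C4-C7 and N9-C2. C7-C2 drops to a single bond, and C4-N8 drops to a double bond. The product holds a five-membered ring.

The step drawn here, read from left to right, is a 1,3-dipolar cycloaddition of a nitrile imine to an alkene.

So how high is the barrier, from the structures alone? The forecaster reasoned that the parent dipole was very reactive, with a small distortion cost. It expected the three substituents on the alkene to add some cost as the two new bonds tightened. The acetal group should add a torsional cost as well. The forecaster thought that the two methyl groups would partly compensate by raising the donor character of the alkene. The forecaster concluded that the barrier would sit slightly above that of a bare alkene partner.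

Where should the step end? The forecaster argued that trading two pi bonds for two sigma bonds would be strongly downhill. It expected the lost stabilisation of the alkene and the new quaternary ring carbon to trim this slightly.

Now I need real energies. The level is ωB97M-V/def2-TZVP//B3LYP-D3(BJ)/def2-SVP in the gas phase, the energies are given in electronic energy and a barrier is counted from the separated molecules, unless something else is named. The calculation gives a 7.7 kcal/mol barrier above the separated molecules, in electronic energy at ωB97M-V/def2-TZVP//B3LYP-D3(BJ)/def2-SVP in the gas phase. The blind forecast of 12.0 kcal/mol for the barrier in electronic energy above the separated molecules at ωB97M-V/def2-TZVP//B3LYP-D3(BJ)/def2-SVP in the gas phase was 4.3 kcal/mol too high.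

I move the zero next. I now get a 13.8 kcal/mol barrier above the complex of the two partners, in electronic energy at ωB97M-V/def2-TZVP//B3LYP-D3(BJ)/def2-SVP in the gas phase.

The geometry's own level has a gap worth stating on its own. Counted from the complex of the two partners the barrier in electronic energy at B3LYP-D3(BJ)/def2-SVP in the gas phase is 8.5 kcal/mol higher than counted from the separated molecules. The depth of the complex is no sharp number here: in a double-zeta basis close partners borrow each other's basis functions, and that lowers both the complex and the transition state by a few kcal/mol against the separated molecules.

Now I keep the structures and change the level. With the saddle point and the minima on both sides kept as optimised at B3LYP-D3(BJ)/def2-SVP, the barrier in electronic energy above the separated molecules in the gas phase comes to 4.2 kcal/mol at B3LYP-D3(BJ)/def2-SVP, 3.4 kcal/mol at B3LYP-D3(BJ)/6-31G(d), 4.1 kcal/mol at PBE0-D3(BJ)/def2-SVP, 7.6 kcal/mol at ωB97X-D/6-311+G(d,p) and 7.7 kcal/mol at ωB97M-V/def2-TZVP. I take the shifts one at a time. From B3LYP-D3(BJ)/def2-SVP to PBE0-D3(BJ)/def2-SVP//B3LYP-D3(BJ)/def2-SVP the barrier, counted from the separated molecules, moves by 0.1 kcal/mol: the two values count as about the same; both barriers are in electronic energy in the gas phase. The next one is a change of basis. From B3LYP-D3(BJ)/def2-SVP to B3LYP-D3(BJ)/6-31G(d)//B3LYP-D3(BJ)/def2-SVP the barrier, counted from the separated molecules, moves by 0.8 kcal/mol: the two values count as about the same; both barriers are in electronic energy in the gas phase. I commit to one more. From B3LYP-D3(BJ)/def2-SVP to ωB97X-D/6-311+G(d,p)//B3LYP-D3(BJ)/def2-SVP the barrier, counted from the separated molecules, rises by 3.4 kcal/mol; both barriers are in electronic energy in the gas phase.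

Last comes the medium, one model at a time. At B3LYP-D3(BJ)/def2-SVP, in electronic energy, a conductor-like polarizable continuum model of acetonitrile in place of the gas phase raises the barrier, counted from the separated molecules, by 2.9 kcal/mol. I stay with that solvent for one more line. At B3LYP-D3(BJ)/def2-SVP, in electronic energy, the SMD (solvation model based on density) continuum model of acetonitrile in place of the gas phase raises the barrier, counted from the separated molecules, by 2.1 kcal/mol. Now the second solvent. At B3LYP-D3(BJ)/def2-SVP, in electronic energy, a conductor-like polarizable continuum model of toluene in place of the gas phase raises the barrier, counted from the separated molecules, by 1.6 kcal/mol. Its other model comes next. At B3LYP-D3(BJ)/def2-SVP, in electronic energy, the SMD (solvation model based on density) continuum model of toluene in place of the gas phase moves the barrier, counted from the separated molecules, by 1.0 kcal/mol: the two values count as about the same.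

That closes the barrier, so I ask where the step leads. I find a reaction energy that comes to -62.6 kcal/mol between the minima at the two ends of the path, in electronic energy at ωB97M-V/def2-TZVP//B3LYP-D3(BJ)/def2-SVP in the gas phase. I also note a reaction energy that comes to -54.4 kcal/mol between the minima at the two ends of the path, in electronic energy at B3LYP-D3(BJ)/def2-SVP in the gas phase. I get a reaction energy that comes to -68.7 kcal/mol between the separate, relaxed molecules of the two sides, in electronic energy at ωB97M-V/def2-TZVP//B3LYP-D3(BJ)/def2-SVP in the gas phase. The blind forecast of -53.0 kcal/mol for the reaction energy in electronic energy between the separate, relaxed molecules of the two sides at ωB97M-V/def2-TZVP//B3LYP-D3(BJ)/def2-SVP in the gas phase was 15.7 kcal/mol too high.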